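`CC(C)/[CH:4]=[S+:9]/[O-:8].C[C:3](C=O)=[CH2:6]>>CC(C)[C@H:4]1[S:9][O:8][C@:3](C)(C=O)[CH2:6]1`

`CC(C)/[CH:4]=[S+:9]/[O-:8].CS(=O)(=O)[C:3](C)=[CH2:6]>>CC(C)[C@H:4]1[S:9][O:8][C@:3](C)(S(C)(=O)=O)[CH2:6]1`

The two reactions shown share their class: either one, taken from left to right as drawn, is a 1,3-dipolar cycloaddition of a sulfine (a thiocarbonyl oxide) to an alkene.

The one change between the two drawings is the group on C3: a formyl group in the formyl member, a methylsulfonyl group in the methylsulfonyl member. The formyl group is bonded to C3 through its carbon, the methylsulfonyl group through its sulfur. On the left-hand side of each reaction stand two separate molecules. One is the sulfine, an open chain of C4, S9 and O8 with a positive formal charge on S9, a negative one on O8 and an isopropyl group on C4. The other is the alkene, with a double bond between C3 and the methylene end C6, and a methyl group beside the changed group on C3. On the right-hand side of each reaction stands one molecule, a ring of five atoms: C4, C6, C3, O8 and S9. In both members C4-C6 forms and O8-C3 forms. C4-S9 drops to a single bond, C6-C3 drops to a single bond, and the formal charges on S9 and O8 are gone. On both sides the changed group stands directly on C3, an atom whose bonds change: on the left-hand side on a carbon of the double bond, on the right-hand side on a ring carbon bonded to O8.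

Neither kind of energy has structures of its own: structures and harmonic frequencies are those of B3LYP-D3(BJ)/def2-SVP; either member's reaction energy is a difference between the separate, relaxed molecules of the two sides: right-hand side less left-hand side; two reaction energies within 1.0 kcal/mol of each other are too close to call; otherwise the more negative one is named as the lower; what is compared throughout is the reaction energy at B3LYP-D3(BJ)/def2-SVP in the gas phase; zero-point correction means adding, for each molecule, the energy that its harmonic vibrations keep at absolute zero.

The reaction energies in electronic energy are -43.3 kcal/mol (the formyl member) and -51.9 kcal/mol (the methylsulfonyl member): a difference of 8.6 kcal/mol, and the methylsulfonyl member lies lower.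

In the zero-point-corrected energy the formyl member shows a reaction energy of -39.0 kcal/mol, the methylsulfonyl member one of -47.7 kcal/mol: the methylsulfonyl member is lower in reaction energy by 8.7 kcal/mol.

Subtracting the formyl member's reaction energy from the methylsulfonyl member's gives the energy of a formal exchange: the methylsulfonyl member's reaction forwards, the formyl member's backwards.

As the kind of energy changes, the formyl member's reaction energy shifts by +4.3 kcal/mol, the methylsulfonyl member's by +4.2 kcal/mol; that takes the difference from -8.6 kcal/mol to -8.7 kcal/mol: a change of 0.1 kcal/mol.

From 376 reactions of this class 480 pairs were formed and counted: the median shift of a reaction energy is 4.8 kcal/mol in size, the median change of a difference 0.2 kcal/mol; eight in ten differences change by 0.4 kcal/mol or less; for the 374 pairs that can be ranked in electronic energy, the ranking in the zero-point-corrected energy is the same in 360, reversed in none and too close to call in 14; that count includes this pair.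

Looking ahead to the next pair of this class, the difference in electronic energy is kept as the estimate in the zero-point-corrected energy, with 0.4 kcal/mol either way covering eight cases out of ten; of the 374 ranked pairs the ranking survives in 360; single reaction energies are shifted at least twice as much, 4.8 kcal/mol against 0.2 kcal/mol in the median; agreement between the two settings is counted; the accuracy of the harmonic treatment is a separate matter.

This pair: a change of 0.1 kcal/mol in the difference, within the 0.4 kcal/mol that covers eight pairs in ten; in electronic energy as in the zero-point-corrected energy, the lower reaction energy belongs to the methylsulfonyl member.

How often such an estimate holds was counted on some computed cases of the class; for further cases it may hold less often.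

A basis as small as def2-SVP describes oxidised sulfur poorly. B3LYP-D3(BJ)/def2-SVP puts the electronic reaction energies too low: on the same geometries ωB97M-V/def2-TZVP gives -35.5 kcal/mol for the formyl member and -38.7 kcal/mol for the methylsulfonyl member.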